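`CO[C:6]1=[C:4](Cl)[CH2:9][O:5][C:3](=O)[CH2:7]1>>CO[C:6]([C:4](Cl)=[CH2:9])=[CH2:7].O=[C:3]=[O:5]`

`O=C[C:6]1=[C:4](Cl)[CH2:9][O:5][C:3](=O)[CH2:7]1>>O=C[C:6]([C:4](Cl)=[CH2:9])=[CH2:7].O=[C:3]=[O:5]`

Read from left to right, both reactions drawn here are of one class: each is a retro-hetero-Diels-Alder loss of carbon dioxide from a 3,6-dihydro-2-pyranone to a diene.

The single change: the methoxy member has a methoxy group on C6, the formyl member a formyl group on that same atom, and every other atom is common to both. Each reactant is a six-membered ring of five carbons and one oxygen, and the ring holds an ester group. Walking round it: C3 is the carbonyl carbon, bonded to O5 and to the methylene C7. O5 is bonded to the methylene C9, and C9 to C4, which bears the chlorine. C4 is double-bonded to C6, and C6 is bonded to C7, which closes the ring. In both members C7-C3 breaks and C9-O5 breaks. In the same step C7-C6 rises to a double bond, C4-C9 rises to a double bond, C6-C4 drops to a single bond, and O5-C3 rises to a double bond. The varied group sits on C6, an atom in neither breaking bond, right next to C7, which is one end of the C7-C3 bond that breaks. Products: carbon dioxide, made of C3, O5 and the carbonyl oxygen, plus a diene with methylene ends C7 and C9, chlorine on C4, and the varied group still on C6.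

Either member's barrier starts from the reactant at its lowest located minimum; the barriers are told in electronic energy, in the gas phase; at 1.0 kcal/mol or less a gap counts as too close to call; each structure is the one optimised at B3LYP-D3(BJ)/def2-SVP, whatever the level of its energy. The methoxy member comes to a barrier of 32.5 kcal/mol at B3LYP-D3(BJ)/def2-SVP, the formyl member to one of 47.2 kcal/mol: the two lie 14.7 kcal/mol apart, and the methoxy member has the lower barrier. For the methoxy member the barrier at B3LYP-D3(BJ)/def2-TZVP is 28.6 kcal/mol, for the formyl member it is 44.6 kcal/mol: the two lie 16.0 kcal/mol apart, and the methoxy member has the lower barrier. Between B3LYP-D3(BJ)/def2-SVP and B3LYP-D3(BJ)/def2-TZVP the two barriers move by -3.9 kcal/mol (the methoxy member) and -2.6 kcal/mol (the formyl member); the gap, the formyl member's barrier less the methoxy member's, goes from +14.7 kcal/mol to +16.0 kcal/mol: a move of 1.3 kcal/mol. Among 387 counted pairs that 306 reactions of the class form, 3.0 kcal/mol is the median size of a barrier's move and 0.4 kcal/mol that of a gap's; eight of ten gaps move by 0.8 kcal/mol or less; 267 of the pairs have a gap that is called at B3LYP-D3(BJ)/def2-SVP: at B3LYP-D3(BJ)/def2-TZVP the order is kept in 244 of these, turned round in none and too close to call in 23; the count holds this pair too. As for a further pair of this class, what the gap is at B3LYP-D3(BJ)/def2-SVP serves as the estimate at B3LYP-D3(BJ)/def2-TZVP, and 0.8 kcal/mol is what eight of ten keep within; the barriers themselves move at least twice as far: 3.0 kcal/mol in the median against 0.4 kcal/mol; how true either level is lies outside these numbers. Here the gap moves by 1.3 kcal/mol and so lies beyond the 0.8 kcal/mol that eight of ten keep; the pair's order holds: the methoxy member has the lower barrier at B3LYP-D3(BJ)/def2-SVP and at B3LYP-D3(BJ)/def2-TZVP.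

How often such an estimate holds was counted on some computed cases of the class; for further cases it may hold less often.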